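The sulfine `CC(C)/[CH:6]=[S+:5]/[O-:4]` bears an isopropyl group and one hydrogen on its carbon C6. C6 is double-bonded to S5, which carries a formal positive charge and is singly bonded to O4, the site of the formal negative charge. The alkene `[CH2:2]=[C:1](C)CC` bears a methyl and an ethyl group on C1, and its other alkene carbon, C2, is a methylene end. The labelled reaction is `CC(C)/[CH:6]=[S+:5]/[O-:4].CC[C:1](C)=[CH2:2]>>CC[C@@:1]1(C)[C@H:6](C(C)C)[S:5][O:4][CH2:2]1`. The step drawn here, read from left to right, is a 1,3-dipolar cycloaddition of a sulfine (a thiocarbonyl oxide) to an alkene. This sulfine has two forms, and this step starts from the one with the larger group on carbon across from the oxygen; its barrier and reaction energy count from that form alone. Two bonds form: C6-C1 joins the sulfine carbon to the disubstituted alkene carbon, and O4-C2 joins the oxygen to the methylene end. C6-S5 drops to a single bond, and C1-C2 drops to a single bond. At the saddle point the reacting atoms form a ring of five atoms, and the arrangement is endo, with the methyl group on C1 as the reference group. The product is a neutral five-membered ring in the sequence C1, C6, S5, O4, C2. In it, C1 is a quaternary carbon bearing the methyl and ethyl groups, C6 bears the isopropyl group and one hydrogen, and both are stereocentres as drawn. B3LYP-D3(BJ)/def2-SVP for energies, geometries and harmonic frequencies alike, ideal gases at 298.15 K and 1 atm each; in this class two molecules meet at the saddle point, and barriers count from the separated molecules. Three terms lead from the electronic barrier to the free energy of activation: zero-point energy, thermal enthalpy, and minus the temperature times the entropy, each as a change. +15.1 kcal/mol: that is the correction of this step, whose barrier is 12.4 kcal/mol in electronic energy and 27.5 kcal/mol in free energy. +14.3 kcal/mol is the entropy term by itself: where two molecules moved and turned freely, one unit does so at the saddle point, and the rest has become vibration. 491 steps counted for the class: a median correction of +14.9 kcal/mol, four in five between +14.0 kcal/mol and +15.8 kcal/mol; this step's correction lies inside that range. A margin of 0.9 kcal/mol around the electronic barrier plus 14.9 kcal/mol took in at least four in five of these steps: keep it for a further step. Tried on this step: 12.4 kcal/mol and 14.9 kcal/mol add up to 27.3 kcal/mol; the calculation gives 27.5 kcal/mol: 0.2 kcal/mol off, inside the margin. A basis as small as def2-SVP describes oxidised sulfur poorly. B3LYP-D3(BJ)/def2-SVP puts this step's electronic barrier too low: on the same geometries ωB97M-V/def2-TZVP gives 24.0 kcal/mol.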